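Student: How high is the barrier when `[OH:4][CH2:7][C@H:8]1CO1` splits into `C1CO1` and `C=O`, and what does the transition state look like?

Tutor: Let me begin with what a forecaster thought who saw nothing but the drawings. The forecaster pictured a tight ring of four reacting atoms with a badly bent angle at the migrating hydrogen. It reasoned that overlap in the new bond to carbon would be poor while a strong carbon-carbon bond was being given up. The forecaster thought that the growing carbonyl character at C7 would help somewhat. To the forecaster the three-membered ether ring offered no special stabilisation, and no atom could spread out the developing charge. From all this the barrier was expected to fall in the range that the forecaster thought typical of unassisted four-centre eliminations. The forecaster judged the step to cost energy overall, and it reasoned that the hydrogen should be close to C8 before the carbon-carbon bond is given up. The forecaster therefore expected a late transition state, with C7-C8 expected to be stretched beyond a normal single bond and C8-H4 expected to be fairly short.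

Now the structures themselves, with labels: `C1O[C@H:8]1[CH2:7][OH:4]>>C1O[CH2:8]1.[O:4]=[CH2:7]`. In the reactant the hydroxyl hydrogen H4 sits on O4, O4 is bonded to the methylene carbon C7, and C7 is bonded to the ring carbon C8. Between reactant and products C8-H4 forms, O4-H4 breaks and C7-C8 breaks. O4 and C7 are drawn with a double bond in the product `[CH2:7]=[O:4]`. The four atoms O4, H4, C8 and C7 make up the ring of the transition state.

The data set of Grambow, Pattanaik and Green gives the saddle point and the energies at ωB97X-D3/def2-TZVP: electronic energies in the gas phase, each side as the set optimised it, the molecules of a side together as one complex. Ours, at B3LYP-D3(BJ)/def2-SVP on the set's geometries, are the bond orders (Wiberg, IAO basis), the IAO charges and any energy named at that level. The set checked that the motion of the imaginary mode fits the bonds that change, and it reports no path followed down from the saddle point.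

Take the geometry at the saddle point next. The calculation gives lengths of 1.37 Å for C8-H4 and 1.36 Å for O4-H4 and 1.92 Å for C7-C8 at the transition state. For reference, the calculation gives an O4-H4 distance of 0.96 Å in the reactant and a C7-C8 distance of 1.51 Å. On the other side it gives a C8-H4 distance of 1.09 Å in the products' complex.

Bond orders tell how much of each change is present in that one picture. On the bond to the ring carbon: C8-H4 has made 30% of its change in bond order at the transition state. On the two breaking bonds: O4-H4 has made 75% of its change in bond order, and C7-C8 has made 57% of its change in bond order. Comparing the hydrogen's two partners: at the transition state, O4-H4 is further along than C8-H4. Over all three: on average the three forming and breaking bonds stand at 54% of their change in bond order at the transition state. The carbon-oxygen bond of the emerging carbonyl shows an O4-C7 bond order of 1.18. The vibrational analysis gives a single imaginary frequency of 2122i cm-1.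

Then the energies, which is what you asked about. The calculation gives a 99.4 kcal/mol barrier above the reactant. For the step as a whole it gives a reaction energy that comes to 18.4 kcal/mol. For the way back it gives a reverse barrier above the products' complex that comes to 80.9 kcal/mol.

That leaves the verdicts, item by item. On the forming bond: the blind forecast of 1.45 Å for C8-H4 at the transition state came out 0.08 Å too long, which counts as a hit. On the breaking carbon-carbon bond: the forecast of 2.15 Å for C7-C8 came out 0.23 Å too long. On the character of the saddle point: the blind forecast that the transition state would be late does not hold: the saddle point is central. On the height of the climb: the blind forecast of 82.0 kcal/mol for the barrier came out 17.4 kcal/mol too low.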